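`F[C:6]1=[CH:1][C@H:8]2O[C@@H:5]1[CH:3]=[CH:9]2>>F[C:6]#[CH:1].o1[cH:8][cH:9][cH:3][cH:5]1`

`Fc1ccccc1[C:6]1=[CH:1][C@H:8]2O[C@@H:5]1[CH:3]=[CH:9]2>>Fc1ccccc1[C:6]#[CH:1].o1[cH:8][cH:9][cH:3][cH:5]1`

Taken from left to right as drawn, each of the two reactions is a retro-Diels-Alder loss of an alkyne from a 7-oxanorbornadiene to a furan.

The fluoro member and the 2-fluorophenyl member share one bicyclic core on the left-hand side: the bridgehead carbons C8 and C5 are linked through the oxygen atom, through a bridge made of C1 and C6, and through a bridge made of C9 and C3, and each of these two carbon bridges carries a double bond. The right-hand side of each reaction holds two separate molecules, furan and an alkyne. C8-C1 and C5-C6 break. C6-C1 rises to a triple bond, and this is the alkyne. C8-C9 and C3-C5 each rise to a double bond, and C9-C3 drops to a single bond; the oxygen atom, C8, C9, C3 and C5 make up the five-membered furan ring.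

The one group that changes stands on C6: a fluorine atom in the fluoro member, a 2-fluorophenyl group in the 2-fluorophenyl member. On both sides it sits directly on an atom whose bonds change: on the left on the alkene carbon C6, bonded to the bridgehead C5, on the right on the alkyne carbon C6. In the 2-fluorophenyl member, one ring carbon is bonded to C6, and the fluorine stands on the neighbouring ring carbon, away from the atoms whose bonds change.

Neither the kind of energy nor the level changes: each number is an electronic reaction energy at B3LYP-D3(BJ)/def2-SVP; reaction energies are ranked with their signs, the more negative being the lower, and not ranked at 1.0 kcal/mol or less apart; the four numbers rest on the structures optimised in the gas phase; both reaction energies are defined alike: the difference between the separate, relaxed molecules of the two sides, with the left-hand side subtracted.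

In the gas phase, 23.4 kcal/mol is computed as the reaction energy of the fluoro member, 13.5 kcal/mol as that of the 2-fluorophenyl member; the two differ by 9.9 kcal/mol, with the 2-fluorophenyl member the lower.

The reaction energies in a conductor-like polarizable continuum model of acetonitrile are 23.9 kcal/mol (the fluoro member) and 12.9 kcal/mol (the 2-fluorophenyl member); the two differ by 11.0 kcal/mol, with the 2-fluorophenyl member the lower.

The 2-fluorophenyl member's reaction energy less the fluoro member's equals the energy of an exchange on paper, in which the 2-fluorophenyl member's reaction runs forwards and the fluoro member's backwards.

The step from the gas phase to the conductor-like model of acetonitrile changes the reaction energy of the fluoro member by +0.5 kcal/mol and that of the 2-fluorophenyl member by -0.6 kcal/mol: the difference goes from -9.9 kcal/mol to -11.0 kcal/mol, a change of 1.1 kcal/mol.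

For this class the count runs over 202 pairs, which draw on 157 reactions: one reaction energy shifts by 1.0 kcal/mol and a pair's difference by 0.4 kcal/mol (median sizes); in eight pairs out of ten the difference changes by 0.8 kcal/mol at most; for the 108 pairs that can be ranked in the gas phase, the ranking in the conductor-like model of acetonitrile is the same in 99, reversed in none and too close to call in 9; this pair is one of the pairs counted for the class.

For one more pair from the class, take the difference in the conductor-like model of acetonitrile to be its value in the gas phase: within 0.8 kcal/mol of that value eight times out of ten; the lower member stays the lower in 99 of 108 pairs that can be ranked; for a single reaction energy the median shift is 1.0 kcal/mol: at least twice a difference's 0.4 kcal/mol; agreement between the two settings is counted; the accuracy of the continuum model is a separate matter.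

The rule, applied to this pair, misses by 1.1 kcal/mol, outside the 0.8 kcal/mol allowed; the 2-fluorophenyl member stays the lower member, in the gas phase and in the conductor-like model of acetonitrile.

How often such an estimate holds was counted on some computed cases of the class; for further cases it may hold less often.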